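Notes to self on this step: `N#CC/[CH:4]=[S+:5]/[O-:7].FC(F)(F)[C:8]#[CH:9]>>N#CC[C@H:4]1[S:5][O:7][C:8](C(F)(F)F)=[CH:9]1`. The forecaster thought that the substituents would set the polarity of the whole encounter. As drawn, from left to right, this step is a 1,3-dipolar cycloaddition of a sulfine (a thiocarbonyl oxide) to an alkyne. Partner A is `N#CC/[CH:4]=[S+:5]/[O-:7]`, which bears C4, S5 and O7, and partner B is `[CH:9]#[C:8]C(F)(F)F`, which bears C8 and C9.

Reading the drawing: C4 carries the cyanomethyl chain and a double bond to S5, S5 carries O7, C8 carries the trifluoromethyl group, and C9 is the terminal alkyne carbon. C4-C9 and O7-C8 are the two new bonds, and C4-S5 drops to a single bond. In the product the ring has five atoms, namely C4, S5, O7, C8 and C9, and C8 and C9 are joined by a double bond.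

The forecaster reasoned that the trifluoromethyl group would draw electron density out of the alkyne. It reasoned that negative charge at C8 would be stabilised next to that group, which would make C9 the site for a nucleophilic terminus. On the other partner, the forecaster expected C4 to carry the larger share of the high-lying occupied orbital, since O7 would be held tightly by its own electronegativity. It assumed that the cyanomethyl group would only modestly perturb that orbital. The forecaster concluded that C4 toward C9 would be the dominant interaction, and that the oxygen-carbon bond would form late as the ring closed; it mistakenly took that bond to be intrinsically longer and weaker, though a carbon-oxygen single bond is normally shorter than a carbon-carbon bond and about as strong. At the saddle point it expected O7-C8 to stand noticeably longer than C4-C9.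

For the climb, the forecaster judged sulfines to be moderately reactive dipoles. It argued that the trifluoromethyl group should activate the alkyne, but that alkynes would be less willing partners than alkenes. The cyano-bearing chain should add no strong assistance. The forecaster inferred one definite figure for the barrier above the weakly bound complex. For the look of the transition state, the forecaster assumed a strongly exothermic step, with one bond well along and the other still long. It concluded that the saddle point would sit at a central degree of progress.

Now the calculation. Along the path the bonds change in one stage. The saddle point has a single imaginary frequency of 434i cm-1, and of the stretching of the two forming bonds in the imaginary mode, C4-C9 makes up 59%.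

Geometry next. The optimised structure has C4-C9 measuring 2.24 Å at the transition state. The forecast of 2.15 Å for C4-C9 is 0.09 Å shorter than the calculated value and counts as a hit. The oxygen side has O7-C8 measuring 2.14 Å. The forecast of 2.55 Å for O7-C8 is 0.41 Å longer than the calculated value. The guess that O7-C8 would stand noticeably longer than C4-C9 does not hold: it is the shorter bond at the saddle point. For scale, the ring in the product has C4-C9 measuring 1.51 Å at the product end of the path and O7-C8 measuring 1.35 Å.

How far have the bonds come at the saddle point? By bond order is meant the Wiberg bond order in the IAO basis, by charge the IAO charge, at B3LYP-D3(BJ)/def2-SVP. The new bonds show a bond order of 0.34 for C4-C9 at the transition state and a bond order of 0.29 for O7-C8. The bonds of the old skeleton show a bond order of 1.36 for C4-S5, a bond order of 2.50 for C9-C8 and a bond order of 1.18 for S5-O7. C4-C9 stands at 33% of its change in bond order, and O7-C8 stands at 26% of its change in bond order. The two forming bonds have made 30% of their change in bond order on average, and the step has a synchronicity of 0.88 at the transition state. The blind forecast that the transition state would be central does not hold: the saddle point is early.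

On the frontier orbitals, the gap from the HOMO of partner A to the LUMO of partner B at B3LYP-D3(BJ)/def2-SVP, 7.2 eV, is larger than the gap from the HOMO of partner B to the LUMO of partner A at B3LYP-D3(BJ)/def2-SVP, 6.2 eV.

Then the energies. Barriers are counted from the complex of the two partners; unless something else is named they are given in electronic energy, in the gas phase, at ωB97M-V/def2-TZVP//B3LYP-D3(BJ)/def2-SVP. Bending the partners into their saddle-point shapes has a price, and the electronic distortion energy of partner B at B3LYP-D3(BJ)/def2-SVP in the gas phase, 9.5 kcal/mol, is smaller than that of partner A, 11.5 kcal/mol. Against that price stands an electronic interaction energy of -12.4 kcal/mol between the two distorted partners at the transition state at B3LYP-D3(BJ)/def2-SVP in the gas phase. The step as a whole comes with a reaction energy in electronic energy between the minima at the two ends of the path at ωB97M-V/def2-TZVP//B3LYP-D3(BJ)/def2-SVP in the gas phase that comes to -55.2 kcal/mol. Counted from the separated molecules, the calculation has a barrier of 8.7 kcal/mol in electronic energy above the separated molecules at B3LYP-D3(BJ)/def2-SVP in the gas phase. Counted from the complex, the climb comes out as a barrier of 22.8 kcal/mol in electronic energy above the complex of the two partners at ωB97M-V/def2-TZVP//B3LYP-D3(BJ)/def2-SVP in the gas phase. The blind forecast of 20.0 kcal/mol for the barrier in electronic energy above the complex of the two partners at ωB97M-V/def2-TZVP//B3LYP-D3(BJ)/def2-SVP in the gas phase lies 2.8 kcal/mol under the calculated value.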